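`COC/[CH:2]=[N+:1]1/CCC(=O)[N-:4]1.[CH2:3]=[O:5]`

What changes in this ring closure when the methoxymethyl group on C2 is replaced by a 4-fluorophenyl group?

Let us take it slowly and begin with what both reactions share. Each starts from the same five-membered ring, with a carbonyl group and two methylene groups in it, and each uses formaldehyde as the partner. In that ring, N1 and N4 are bonded to each other. N1 carries a formal plus charge and a double bond to the outer carbon C2, and N4 carries a formal minus charge.

The methoxymethyl member runs `COC/[CH:2]=[N+:1]1/CCC(=O)[N-:4]1.[CH2:3]=[O:5]>>COC[C@H:2]1[N:1]2CCC(=O)[N:4]2[CH2:3][O:5]1`, and the 4-fluorophenyl member runs `O=C1CC/[N+:1](=[CH:2]/c2ccc(F)cc2)[N-:4]1.[CH2:3]=[O:5]>>O=C1CC[N:1]2[C@H:2](c3ccc(F)cc3)[O:5][CH2:3][N:4]12`.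

Read the labels around the new ring of each product: C2 is bonded to N1 and O5, O5 to C3, C3 to N4, and N4 back to N1. The two new bonds are therefore C2-O5 and N4-C3. C2-N1 drops to a single bond, and O5-C3 drops to a single bond.

Only one thing differs: the group on C2. In one member C2 bears a methylene group that carries a methoxy group; in the other C2 bears a benzene ring with fluorine at the position across from C2. Either way, the group sits directly on a reacting atom. C2 is one end of a new bond.

That leaves three questions. What does this group do to the barrier? What does it do to the transition state? And where does each reaction end?

Energies are given in electronic energy at ωB97M-V/def2-TZVP//B3LYP-D3(BJ)/def2-SVP in the gas phase and a barrier is counted from the separated molecules, unless something else is named. Going by the calculation, from the methoxymethyl member to the 4-fluorophenyl member the barrier in electronic energy above the separated molecules at ωB97M-V/def2-TZVP//B3LYP-D3(BJ)/def2-SVP in the gas phase goes up by 2.2 kcal/mol, from 1.5 kcal/mol to 3.7 kcal/mol.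

Now look at each transition state, one bond at a time. By bond order is meant the Wiberg bond order in the IAO basis, by charge the IAO charge, at B3LYP-D3(BJ)/def2-SVP.

The bond to take up at the outset is C2-O5, the one that closes on the carbon carrying the changed group. How far has it come in each member, and what charges do the reacting atoms carry? In the computed structures, the two members are about the same in the share of its change in bond order that C2-O5 has made, the charge on C2, the charge on N4, the charge on O5 and the charge on C3, all at the transition state.

Then comes the other new bond, N4-C3, which joins the formaldehyde carbon to the ring nitrogen with the formal minus charge. How far has that one come? The calculation finds that the share of its change in bond order that N4-C3 has made at the transition state of the methoxymethyl member, 49%, is smaller than that at the transition state of the 4-fluorophenyl member, 56%.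

Where does each transition state stand along its path? Here, the transition state is central in both members.

And where does each step end? For the two products, the reaction energy in electronic energy between the separate, relaxed molecules of the two sides at ωB97M-V/def2-TZVP//B3LYP-D3(BJ)/def2-SVP in the gas phase for the 4-fluorophenyl member, -29.1 kcal/mol, is higher than that for the methoxymethyl member, -34.6 kcal/mol.

Set one last comparison beside the two barrier values already given: the barrier in electronic energy above the separated molecules at B3LYP-D3(BJ)/def2-SVP in the gas phase for the 4-fluorophenyl member, 3.7 kcal/mol, is higher than that for the methoxymethyl member, -0.4 kcal/mol.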